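For the step `c1c[n:5][c:2]([N:1]=[N+:8]=[N-:9])cc1C1CCCC1>>c1c[n:5]2[n:9][n:8][n:1][c:2]2cc1C1CCCC1`, which bonds change, and how high is the barrier?

Start with what has to be made and broken. One bond has to be made, N5-N9, and it joins the end nitrogen of the azide chain to the ring nitrogen. No bond has to be broken outright: each pair of atoms bonded in the reactant is still bonded in the product. What changes besides is bond order. C2-N1, drawn as a single bond in the reactant, gains double-bond character, and N1-N8, drawn as a double bond, drops to a single bond in the product's Kekulé form. N8-N9 stays a link between two nitrogens, and the calculation counts it among the bonds whose order changes.

Now read the reactant from the ring outward. It is a pyridine ring, six atoms with one nitrogen, and that nitrogen is N5. C2 stands next to N5 and carries the azide group through N1. The chain runs from N1 to N8 to N9, with a formal positive charge on N8 and a formal negative charge on N9. The cyclopentyl group is attached to the ring carbon opposite N5, and none of its bonds changes.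

Count along the atoms from N9 to N8, N1, C2 and N5. That is five atoms, so joining the two ends closes a five-membered ring. The product therefore holds a tetrazole ring, four nitrogens and one carbon, fused to the six-membered ring, and the two rings share the atoms N5 and C2. N5 now has three neighbours: N9, C2 and a ring carbon. The product as drawn bears no formal charges.

That closure is the step to put a number on.

Each number in a solvent rests on single points at the gas-phase geometries, in electronic energy at B3LYP-D3(BJ)/def2-SVP, and is set against the gas phase; the barrier is counted from the minimum at the reactant end of the path; up to 0.5 kcal/mol counts as about the same. The calculation finds for this closure a barrier of 20.2 kcal/mol in the gas phase. The conductor-like model lowers the barrier by 1.4 kcal/mol in acetonitrile and lowers it by 0.7 kcal/mol in toluene. SMD lowers the barrier by 2.2 kcal/mol in acetonitrile and lowers it by 1.4 kcal/mol in toluene. For acetonitrile SMD leaves the barrier 0.8 kcal/mol below the conductor-like model's, the larger of the two gaps between the models. Charges are IAO charges. The labelled atoms are the ring nitrogen N5, its neighbour C2 and the azide nitrogens N1, N8 and N9: at them N5-N9 forms, C2-N1 gains double-bond character, N1-N8 drops to a single bond in the Kekulé form and the bond order of N8-N9 changes. Signs aside, the labelled atoms bear 0.37 e less charge at the transition state than at the reactant end of the path. Of every 100 steps computed alike whose labelled atoms bear over 0.10 e less charge, signs aside, at the transition state, acetonitrile in the conductor-like model lowers the barrier in 31, leaves it about the same in 35 and raises it in 34: this step is one of the 31 with the lower barrier; in SMD acetonitrile lowers this step's barrier.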